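A: Start from `C[C:3]1(C)[CH2:9][O:2][C@@H:5]1N`. It is a ring of four atoms as drawn: C3, C9, O2 and C5. C3 carries two methyl groups, C9 is a methylene between C3 and O2, and C5 bears the amino group and sits next to the ring oxygen.

B: And the products?

A: `CC(C)=CN` and `C=O`. The whole change is `C[C:3]1(C)[CH2:9][O:2][C@@H:5]1N>>C[C:3](C)=[CH:5]N.[O:2]=[CH2:9]`. C3-C9 breaks and C5-O2 breaks. C3-C5 rises to a double bond, and C9-O2 rises to a double bond too. The methyl groups stay on C3 and the amino group stays on C5, now at the two ends of the new alkene.

B: What does the saddle point look like?

A: At the saddle point the reacting atoms form a ring of four atoms.

B: Then the energies. Which convention do we use?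

A: For everything we quote, barriers are counted from the minimum at the reactant end of the path; unless something else is named they are given in electronic energy, in the gas phase, at B3LYP-D3(BJ)/def2-SVP. The saddle point and the minima on both sides were optimised there; every other level is a single point on those structures.

B: Two questions, then. What does the dispersion term do to this barrier? And what does the step to the other functional with the triple-zeta basis do to it?

A: The dispersion term is the nearer one by name: at B3LYP-D3(BJ)/def2-SVP, in electronic energy, the D3(BJ) dispersion term moves the barrier, counted from the minimum at the reactant end of the path, by 0.7 kcal/mol, which counts as about the same.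

B: And the second level?

A: For that one, set against B3LYP-D3(BJ)/def2-SVP, ωB97M-V/def2-TZVP//B3LYP-D3(BJ)/def2-SVP raises the barrier, counted from the minimum at the reactant end of the path, by 2.3 kcal/mol, both in electronic energy in the gas phase.

B: Now the barriers themselves, in the same order of levels.

A: For the cleavage of the ring, with the saddle point and the minima on both sides kept as optimised at B3LYP-D3(BJ)/def2-SVP, the barrier in electronic energy above the minimum at the reactant end of the path in the gas phase comes to 45.0 kcal/mol at B3LYP-D3(BJ)/def2-SVP, 45.7 kcal/mol at B3LYP/def2-SVP and 47.4 kcal/mol at ωB97M-V/def2-TZVP.

B: How do the two ends of the path compare in energy? Begin with the level of the geometry.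

A: The products' end gives a 9.3 kcal/mol reaction energy in electronic energy between the minima at the two ends of the path at B3LYP-D3(BJ)/def2-SVP in the gas phase.

B: With the dispersion term left out?

A: The single points yield a 9.3 kcal/mol reaction energy in electronic energy between the minima at the two ends of the path at B3LYP/def2-SVP//B3LYP-D3(BJ)/def2-SVP in the gas phase.

B: And the remaining level?

A: There the calculation finds a 14.2 kcal/mol reaction energy in electronic energy between the minima at the two ends of the path at ωB97M-V/def2-TZVP//B3LYP-D3(BJ)/def2-SVP in the gas phase.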